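Which bonds have to be made and broken in `C=C[C:8]#[N+:1][O-:6].CCO[C:7]#[CH:2]>>C=C[c:8]1[n:1][o:6][cH:2][c:7]1OCC`? Two bonds form, C8-C7 and O6-C2, and the drawing shows none that breaks outright. The chain C8, N1, O6 of the left-hand molecule closes onto the two carbons C7 and C2 of the right-hand one, so a ring of five atoms results: C8, N1, O6, C2 and C7. C8-N1 and C7-C2 are both drawn as triple bonds on the left and as ring bonds on the right.

Where do the substituents end up? The vinyl group stays on C8, the ethoxy group stays on C7, and C2 keeps its hydrogen. The two groups therefore stand on neighbouring ring carbons in the product, and O6 is bonded to the carbon that bears the hydrogen. As drawn, N1 carries a positive formal charge and O6 a negative one on the left, and the product carries no formal charges.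

As drawn, from left to right, this step is a 1,3-dipolar cycloaddition of a nitrile oxide to an alkyne.

How high is the climb from the two separated molecules to the saddle point between them and the ring? For all that comes next, energies are given in electronic energy at ωB97M-V/def2-TZVP//B3LYP-D3(BJ)/def2-SVP in the gas phase and a barrier is counted from the separated molecules, unless something else is named. The way to the ring passes over a 16.2 kcal/mol barrier at ωB97M-V/def2-TZVP//B3LYP-D3(BJ)/def2-SVP in the gas phase, in electronic energy, above the separated molecules.

What becomes of that number when the geometries stay as they are and the level of theory changes? Across the levels, the barrier in electronic energy above the separated molecules in the gas phase, always with the saddle point and the minima on both sides as optimised at B3LYP-D3(BJ)/def2-SVP, comes to 11.4 kcal/mol at B3LYP-D3(BJ)/def2-SVP, 15.1 kcal/mol at B3LYP/6-31G(d), 19.4 kcal/mol at M06-2X/def2-TZVP, 11.8 kcal/mol at PBE0-D3(BJ)/def2-SVP and 16.2 kcal/mol at ωB97M-V/def2-TZVP.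

How does each of these stand against the level that produced the geometries? From B3LYP-D3(BJ)/def2-SVP to B3LYP/6-31G(d)//B3LYP-D3(BJ)/def2-SVP the barrier, counted from the separated molecules, rises by 3.7 kcal/mol; both barriers are in electronic energy in the gas phase. Next, from B3LYP-D3(BJ)/def2-SVP to M06-2X/def2-TZVP//B3LYP-D3(BJ)/def2-SVP the barrier, counted from the separated molecules, rises by 8.0 kcal/mol; both barriers are in electronic energy in the gas phase. Then, from B3LYP-D3(BJ)/def2-SVP to PBE0-D3(BJ)/def2-SVP//B3LYP-D3(BJ)/def2-SVP the barrier, counted from the separated molecules, moves by 0.4 kcal/mol: the two values count as about the same; both barriers are in electronic energy in the gas phase.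

What does a surrounding continuum do to the barrier? The calculation covers two solvents, each with two continuum models. For the first solvent, going from the gas phase to a conductor-like polarizable continuum model of acetonitrile at B3LYP-D3(BJ)/def2-SVP, in electronic energy, raises the barrier, counted from the separated molecules, by 2.8 kcal/mol. With its second model, going from the gas phase to the SMD (solvation model based on density) continuum model of acetonitrile at B3LYP-D3(BJ)/def2-SVP, in electronic energy, raises the barrier, counted from the separated molecules, by 2.6 kcal/mol. For the other solvent, going from the gas phase to a conductor-like polarizable continuum model of toluene at B3LYP-D3(BJ)/def2-SVP, in electronic energy, raises the barrier, counted from the separated molecules, by 1.5 kcal/mol. With its second model, going from the gas phase to the SMD (solvation model based on density) continuum model of toluene at B3LYP-D3(BJ)/def2-SVP, in electronic energy, raises the barrier, counted from the separated molecules, by 1.8 kcal/mol.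

Where does the step lead, once the ring is closed? The step has a -75.8 kcal/mol reaction energy at B3LYP-D3(BJ)/def2-SVP in the gas phase, in electronic energy, between the minima at the two ends of the path. The step shows a -80.8 kcal/mol reaction energy at ωB97M-V/def2-TZVP//B3LYP-D3(BJ)/def2-SVP in the gas phase, in electronic energy, between the minima at the two ends of the path.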